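`C=C/[CH:5]=[N+:1](\C)[CH2-:2].C/[CH:6]=[CH:4]\CC#N`

One group changes here, and you find it on C4: the alkene `C/C=C\CC#N` carries a cyanomethyl group there, and the alkene `C/C=C\OC(F)(F)F` carries a trifluoromethoxy group. Everything else stays the same, including the other reactant, `C=C/C=[N+](/[CH2-])C`. Here is the cyanomethyl reaction as drawn, with its reacting atoms labelled: `C=C/[CH:5]=[N+:1](\C)[CH2-:2].C/[CH:6]=[CH:4]\CC#N>>C=C[C@@H:5]1[N:1](C)[CH2:2][C@@H:4](CC#N)[C@H:6]1C`. Read it atom by atom. C5-C6 forms, C2-C4 forms, and the product has a five-membered ring holding N1, C2, C4, C6 and C5. In the same step, C5-N1 drops to a single bond and C6-C4 drops to a single bond.

Where does that put the change? Directly on a reacting atom: C2-C4 forms at C4. That leaves you with three questions. What does swapping the group do to the barrier? What happens at C4 at the transition state? And where does each reaction end?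

Let's start with the energies. Unless something else is named, an energy here is an electronic energy at ωB97M-V/def2-TZVP on geometries from B3LYP-D3(BJ)/def2-SVP in the gas phase and a barrier is counted from the separated molecules. For the barrier, from the trifluoromethoxy member to the cyanomethyl member the barrier in electronic energy above the separated molecules at ωB97M-V/def2-TZVP//B3LYP-D3(BJ)/def2-SVP in the gas phase goes down by 1.7 kcal/mol, from -0.1 kcal/mol to -1.8 kcal/mol.

Now turn to the transition states. By bond order is meant the Wiberg bond order in the IAO basis, by charge the IAO charge, at B3LYP-D3(BJ)/def2-SVP. Your eye goes to C2-C4, the new bond on the changed carbon, with C5-C6 beside it. How far has each bond come? C2-C4 and C5-C6 are about equally far along at the transition state of the cyanomethyl member. And where do the two saddle points lie along their paths? The transition state is early in both members.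

What about C4 itself, the carbon that carries the group? The charge on C4 at the transition state of the cyanomethyl member, -0.18 e, is more negative than that at the transition state of the trifluoromethoxy member, -0.01 e. And the other reacting atoms? The two members are about the same in the mean share of their change in bond order that the two forming bonds have made, the charge on C5, the charge on C2, the charge on C6 and the synchronicity, all at the transition state.

Where does each reaction end? The reaction energy in electronic energy between the separate, relaxed molecules of the two sides at ωB97M-V/def2-TZVP//B3LYP-D3(BJ)/def2-SVP in the gas phase for the trifluoromethoxy member, -71.1 kcal/mol, and that for the cyanomethyl member, -70.8 kcal/mol, are about the same.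

Here is one more pair of barriers for you to weigh against the first: the barrier in electronic energy above the separated molecules at B3LYP-D3(BJ)/def2-SVP in the gas phase for the cyanomethyl member, -4.6 kcal/mol, is lower than that for the trifluoromethoxy member, -2.6 kcal/mol.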